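What could the forecaster see, and what stayed out of its sight? It had the structures, the bonds that change and the question asked, and it had no number from any calculation. The reaction as drawn is `O(C)[c:4]1c(OC)c(c[c:5](Cc2n(c3ncnc(N)c3n2)CC2(C)CC2)[cH:8]1)OC.[CH3:1]>>[CH3:1][C@@H:8]1[C:5](C=C(C(=[C:4]1OC)OC)OC)Cc1n(c2c(n1)c(N)ncn2)CC1(CC1)C`.

In kind, the step is an addition of a small carbon radical to a carbon of a six-membered aromatic ring.

Which atoms are involved? C8 carries a hydrogen in the reactant ring and lies between C4, which bears a methoxy group, and C5, which bears the methylene group joined to the fused ring system. The new bond is C8-C1, and in the product C8 carries both its hydrogen and the methyl carbon. C8-C5 and C4-C8 each drop to a single bond in the product as drawn.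

What could be inferred from that alone? The forecaster reasoned that the strong new bond and the spread of the odd electron over five carbons would more than repay what the ring gives up. The transition state should therefore come early, with the forming bond long. The forecaster reasoned that attack at a carbon bearing only hydrogen would cost little. The groups on C4 and C5 were expected to add only a small hindrance. Spin shared by C5, C4 and the carbon para to C8 should give mild stabilisation. The forecaster judged that the methoxy groups would offer a weakly nucleophilic methyl radical little polar help. The distant ring system and the methylcyclopropylmethyl group should play no part. The forecaster concluded that these effects would largely cancel and that the barrier should lie close to that of a simple benzene ring, perhaps a little below it.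

Before any energy can be weighed, the setting has to be known: barriers count from the separate molecules, as gas-phase electronic energy. A neural network potential named OrbMol v2 produced both energies and geometries.

What separates the two sides of the step? For the reaction as drawn, the calculation gives a -16.0 kcal/mol reaction energy, between the separate, relaxed molecules of the two sides.

And how high is the climb? It comes out as an 8.0 kcal/mol barrier. The blind forecast of 8.5 kcal/mol for the barrier lies 0.5 kcal/mol over the calculated value. The barrier comes from one initial conformer.

What has to be known about the geometry? The two ring bonds at C8 show C8-C5 measuring 1.39 Å in the path's first minimum and C4-C8 at 1.39 Å at the path's start. The next picture has C8-C5 of length 1.41 Å in the transition structure and C4-C8 at 1.42 Å at the saddle. The third picture has C8-C5 at 1.50 Å at the end of the path and C4-C8 at 1.50 Å in the path's last minimum.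

What of the new bond itself? The optimised structure shows C8-C1 of length 1.54 Å at the product end. Set beside that, the calculation places C8-C1 at 2.15 Å at the saddle. The forecast of 2.27 Å for C8-C1 is 0.12 Å longer than the calculated value. The potential was fitted to ωB97M-V/def2-TZVPD. A fit to DFT on like steps raised the energy of the separated reactants by four tenths of a kcal/mol.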